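`CC(C)(C)[CH:6]=[N+:9]=[N-:2].N#CC[C:3]#[CH:5]>>CC(C)(C)[C@@H:6]1[N:9]=[N:2][CH:5]=[C:3]1CC#N`

`O=S(=O)(c1ccccc1)[CH:6]=[N+:9]=[N-:2].N#CC[C:3]#[CH:5]>>N#CC[C:3]1=[CH:5][N:2]=[N:9][C@H:6]1S(=O)(=O)c1ccccc1`

Each of the two reactions drawn here, read from left to right, is a 1,3-dipolar cycloaddition of a diazo compound to an alkyne.

Same in both reactions: the alkyne partner, and the atoms it joins to. The alkyne is terminal: C5 carries a hydrogen, and C3 carries a methylene whose other substituent is a cyano group. Each diazo compound is a three-atom chain C6, N9, N2, with a formal positive charge on N9 and a formal negative charge on N2; C6 carries one hydrogen and one further group. Two bonds form, C6-C3 and N2-C5, and no bond is drawn as breaking. In the same step C6-N9 drops to a single bond and C3-C5 drops to a double bond.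

The one change is the further group on C6. In the tert-butyl member it is a tert-butyl group, joined through a carbon that bears three methyl groups. In the phenylsulfonyl member it is a phenylsulfonyl group, joined through a sulfur that bears two oxygens and a phenyl ring. In both, the group sits directly on C6, an atom of the new C6-C3 bond.

Each product is a ring of five atoms, running C6, N9, N2, C5, C3, with one double bond between N9 and N2 and another between C5 and C3. C3 carries the methylene and cyano group, C5 its hydrogen. C6 is a ring carbon with four different substituents: hydrogen, the changed group, N9 and C3.

Which barrier is the lower is said only for gaps over 1.0 kcal/mol; both media are asked on one set of geometries, optimised in the gas phase; the zero of both barriers is the separated molecules; every barrier below is an electronic energy at B3LYP-D3(BJ)/def2-SVP.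

The tert-butyl member's barrier stands at 8.9 kcal/mol and the phenylsulfonyl member's at 9.0 kcal/mol in the gas phase: the two lie 0.1 kcal/mol apart, too close to call.

The tert-butyl member comes to a barrier of 11.5 kcal/mol in a conductor-like polarizable continuum model of acetonitrile, the phenylsulfonyl member to one of 12.6 kcal/mol: the tert-butyl member has the lower one, by 1.1 kcal/mol.

With the change of medium the tert-butyl member's barrier moves by +2.6 kcal/mol and the phenylsulfonyl member's by +3.6 kcal/mol; the gap between the two, counted as the phenylsulfonyl member's barrier less the tert-butyl member's, changes from +0.1 kcal/mol to +1.1 kcal/mol, by 1.0 kcal/mol.

Taking the counted pairs of the class together, 326 pairs of 312 reactions, the median size of a barrier's move is 1.5 kcal/mol, that of a gap's move 0.6 kcal/mol; 1.4 kcal/mol or less holds for eight of ten gaps; 225 of the pairs have a gap that is called in the gas phase: in the conductor-like model of acetonitrile the order is kept in 203 of these, turned round in 1 and too close to call in 21; this pair is among those counted.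

Should a further pair of this class come up, the gap in the gas phase stands for the gap in the conductor-like model of acetonitrile, give or take 1.4 kcal/mol in eight cases of ten; a barrier by itself moves by 1.5 kcal/mol in the median, at least twice as far as a gap (0.6 kcal/mol); these numbers are on the change of medium alone, not on how true the continuum model is.

With 1.0 kcal/mol, the move of this pair's gap lies within the 1.4 kcal/mol that eight of ten keep; in the gas phase the two are too close to call; in the conductor-like model of acetonitrile the tert-butyl member has the lower barrier.

How often such an estimate holds was counted on some computed cases of the class; for further cases it may hold less often.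

Outside that comparison, on the same geometries, the more reliable ωB97M-V/def2-TZVP gives gas-phase barriers of 12.6 kcal/mol for the tert-butyl member and 16.2 kcal/mol for the phenylsulfonyl member. By those values the tert-butyl member has the lower barrier.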